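`COC(=O)C[N+:1](=[CH2:9])[O-:5].Cl[C:6]#[CH:7]`

As drawn, N1 carries three things in both cases: the methylene end C9, the oxygen O5 and the group that varies. That group is (methoxycarbonyl)methyl in `C=[N+]([O-])CC(=O)OC` and phenyl in `C=[N+]([O-])c1ccccc1`. The alkyne `[CH:7]#[C:6]Cl` carries the chlorine on C6 and a hydrogen on C7. The two reactions are `COC(=O)C[N+:1](=[CH2:9])[O-:5].Cl[C:6]#[CH:7]>>COC(=O)C[N:1]1[CH2:9][C:6](Cl)=[CH:7][O:5]1` and `c1ccc([N+:1](=[CH2:9])[O-:5])cc1.Cl[C:6]#[CH:7]>>Cl[C:6]1=[CH:7][O:5][N:1](c2ccccc2)[CH2:9]1`. C9-C6 and O5-C7 form, and a ring of five atoms closes through N1, C9, C6, C7 and O5. The one change therefore sits on N1, an atom that gains no new bond as drawn, and it stands next to C9 and O5, the two atoms of the nitrone that do.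

The forecaster reasoned that the phenyl ring on N1 would be conjugated with the nitrone and would stabilise the separated dipole. The forecaster reasoned that this conjugation would be largely given up on the way to the transition state, and that the loss would appear as an addition to the barrier. The forecaster expected the methylene of the (methoxycarbonyl)methyl group to insulate the ester from the dipole, and it expected no such stabilisation to be lost. The forecaster concluded that the (methoxycarbonyl)methyl member should have the lower barrier, and that the gap between the two should come to a figure it named.

The setting, unless another is named: electronic energy, ωB97M-V/def2-TZVP//B3LYP-D3(BJ)/def2-SVP, the gas phase, with a barrier measured from the separated molecules. On the order of the two barriers, the blind forecast that the (methoxycarbonyl)methyl member would have the lower barrier does not hold: the barrier in electronic energy above the separated molecules at ωB97M-V/def2-TZVP//B3LYP-D3(BJ)/def2-SVP in the gas phase for the phenyl member, 10.7 kcal/mol, is lower than that for the (methoxycarbonyl)methyl member, 11.9 kcal/mol. The blind forecast of 2.0 kcal/mol for the gap by which the (methoxycarbonyl)methyl member would lie below the other, both barriers taken in electronic energy above the separated molecules at ωB97M-V/def2-TZVP//B3LYP-D3(BJ)/def2-SVP in the gas phase, came out 3.2 kcal/mol too large. In the calculation, the barrier in electronic energy above the separated molecules at ωB97M-V/def2-TZVP//B3LYP-D3(BJ)/def2-SVP in the gas phase of the (methoxycarbonyl)methyl member lies 1.2 kcal/mol above that of the phenyl member.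

The next place to look is the transition state of each member, one forming bond at a time. The bond orders are of Wiberg's kind, in the IAO basis and the charges are IAO charges, at B3LYP-D3(BJ)/def2-SVP. O5 is bonded directly to N1, the atom that carries the changed group, and O5-C7 is the new bond at that oxygen. For this bond, O5-C7 at the transition state of the phenyl member, 2.22 Å, is longer than that bond at the transition state of the (methoxycarbonyl)methyl member, 2.17 Å. C9 is bonded to N1 as well, and C9-C6 is the new bond at that carbon. The optimised structures have lengths of 2.21 Å for C9-C6 and 2.22 Å for O5-C7 at the transition state of the phenyl member, and lengths of 2.22 Å for C9-C6 and 2.17 Å for O5-C7 at the transition state of the (methoxycarbonyl)methyl member. The two members are about the same in the C9-C6 distance, the charge on C9, the charge on O5, the charge on C6 and the charge on C7, all at the transition state. As to the position of the saddle point along the path, the transition state is early in both members.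

The step ends in the chlorinated five-membered ring, and for that end of the path the reaction energy in electronic energy between the separate, relaxed molecules of the two sides at ωB97M-V/def2-TZVP//B3LYP-D3(BJ)/def2-SVP in the gas phase for the phenyl member, -57.2 kcal/mol, and that for the (methoxycarbonyl)methyl member, -57.2 kcal/mol, are about the same. The barrier in electronic energy above the separated molecules at B3LYP-D3(BJ)/def2-SVP in the gas phase for the phenyl member, 5.7 kcal/mol, and that for the (methoxycarbonyl)methyl member, 6.5 kcal/mol, are about the same.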